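Exam question: for the step `CO[C:1](=[O:4])[CH-:8][N+:5]#[C:6]c1cccnc1>>CO[c:1]1[o:4][c:6](-c2cccnc2)[n:5][cH:8]1`, which bonds change, what does the transition state look like, and how high is the barrier?

C6-O4 has to form, and no bond is drawn as breaking. C1-O4 drops to a single bond. C8-C1 rises to a double bond. C6-N5 drops from a triple to a double bond. As drawn, from left to right, this step is a ring closure of a C-acyl nitrile ylide to an oxazole. The oxazole ring of the product has five members. In the reactant, C8 carries the formal negative charge and N5 the formal positive one. C1 bears the methoxy group as well as O4, and C6 bears the pyridine ring. What remains open is how far apart the two ends of the new bond stand at the transition state, how far each bond has come there, and what happens to the charge on those two ends.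

How long is the forming bond at the saddle point? The optimised structure has C6-O4 at 2.26 Å at the transition state, set against C6-O4 at 1.38 Å at the product end of the path. Charges are IAO charges and bond orders are Wiberg bond orders in the IAO basis, at B3LYP-D3(BJ)/def2-SVP. How far has the new bond come? C6-O4 has covered 18% of the way to its product bond order at the transition state. The same structure shows C6-O4 with a bond order of 0.22, and the three drawn changes in the chain stand as C8-C1 with a bond order of 1.20, C6-N5 with a bond order of 2.10 and C1-O4 with a bond order of 1.53. What do the two ends of the new bond carry? They start as C6 with a charge of 0.05 e at the reactant end of the path and O4 with a charge of -0.49 e. They then stand as C6 with a charge of 0.22 e at the transition state and O4 with a charge of -0.51 e.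

Where does this point lie between reactant and product? This is an early transition state. How does the path run? The path runs in one stage.

How high is the barrier, and where does the step end? The setting, unless another is named: electronic energy with zero-point energy, ωB97M-V/def2-TZVP//B3LYP-D3(BJ)/def2-SVP, the gas phase, with a barrier measured from the reactant at its lowest located minimum. The calculation gives a barrier that comes to 6.0 kcal/mol in electronic energy with zero-point energy above the reactant at its lowest located minimum at ωB97M-V/def2-TZVP//B3LYP-D3(BJ)/def2-SVP in the gas phase. The step ends, in the same calculation, with a reaction energy of -29.3 kcal/mol in electronic energy with zero-point energy between the reactant and the product, each at its lowest located minimum at ωB97M-V/def2-TZVP//B3LYP-D3(BJ)/def2-SVP in the gas phase.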